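Begin at the reactant end of the path, before any bond has started to change. The whole reaction as drawn is `[BH3-:9][NH3+:8].C[C@@H](CC#N)[CH:5]=[O:2]>>[BH2:9][NH2:8].C[C@@H](CC#N)[CH2:5][OH:2]`. Two molecules stand on the left of the arrow. The first, `[BH3-:9][NH3+:8]`, is ammonia borane: boron B9 and nitrogen N8 are joined directly, the boron carries three hydrogens and a formal negative charge, and the nitrogen carries three hydrogens and a formal positive charge. The second, `C[C@H](C=O)CC#N`, is a small aldehyde with a cyano group at the end of its chain.

As drawn, from left to right, this step is a transfer of two hydrogens from an amine borane to a carbonyl group.

Take the carbonyl side of the step. C5 is the aldehyde carbon. It carries one hydrogen, is double-bonded to O2, and has as its remaining neighbour a carbon bearing a methyl group, a hydrogen and a methylene group that ends in the cyano group. That neighbouring carbon is a stereocentre, and as drawn it comes through the step unchanged. O2 is bonded to C5 alone. The cyano group is drawn alike on both sides of the arrow.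

Now the amine borane side. Of the hydrogens on offer, two take part: H9 on boron and H8 on nitrogen. H9 leaves B9 and lands on C5: B9-H9 breaks and H9-C5 forms. H8 leaves N8 and lands on O2: H8-N8 breaks and H8-O2 forms. That makes two bonds that form and two that break. Read around the reacting atoms: the two atoms giving up a hydrogen, B9 and N8, are bonded to each other, and the two atoms taking one, C5 and O2, are bonded to each other as well.

The right side of the arrow shows where this ends. C5-O2 drops to a single bond, and the aldehyde has become the alcohol `C[C@H]([CH2:5][OH:2])CC#N`, with C5 now a methylene carbon and O2 a hydroxyl oxygen, while the methyl group and the cyano arm stay where they were. The other product, `BN`, is aminoborane: boron and nitrogen are still joined, each carries two hydrogens, and the formal charges are gone.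

A bond's progress is the share made of its change in Wiberg bond order from end to end of the path; the energies, electronic, in the gas phase, at B3LYP-D3(BJ)/def2-SVP, count from the complex of the two partners. 8.2 kcal/mol is the barrier, -17.7 kcal/mol the reaction energy. At the saddle point H8-O2 measures 1.41 Å (bond order 0.26), H9-C5 measures 1.35 Å (bond order 0.46), H8-N8 measures 1.13 Å (bond order 0.63) and B9-H9 measures 1.39 Å (bond order 0.48). The 235 steps of its class, computed alike, have a median of 38% for how far the four forming and breaking bonds have come at the saddle point, and eight of ten lie between 34% and 40%; here it is 39% on the mean: this step lies at the upper edge of that span, within a point of its end. Of these steps the half with a reaction energy of -17.5 kcal/mol or under has its saddle points at a median of 36%, the other half at 39%: in this class the bonds have come less far at the saddle points of the more downhill steps; this step is of the more downhill half. Three classes, computed alike and ordered by their median reaction energies, each with that median and, behind it, the median of how far the bonds have come at its saddle points: a 1,3-dipolar cycloaddition of a nitrile ylide to a nitrile, 37 steps: -58.2 kcal/mol, 23%; this step's class, 235 steps: -17.5 kcal/mol, 38%; a retro-hetero-Diels-Alder loss of carbon dioxide from a 3,6-dihydro-2-pyranone to a diene, 494 steps: -0.4 kcal/mol, 53%. A next step of this step's class has 4 points to allow for around the class's median: eight of ten or more of its steps keep within that; less far the more downhill that next step is.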